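`C/[C:9](O)=[C:6](\C)[C:2](=[O:3])[NH2:1]`

Two bonds have to change as drawn: C9-N1 forms and C2-N1 breaks. That is the claim, and it is worth checking against the structures. In the reactant `C/[C:9](O)=[C:6](\C)[C:2](=[O:3])[NH2:1]` the amino group N1 is bonded to the carbonyl carbon C2, C2 is bonded to C6, and C6 is joined to C9 by a double bond; C9 also carries a hydroxyl group and a methyl group. In the product `C[C@:9](O)([C:6](C)=[C:2]=[O:3])[NH2:1]` the amino group stands on C9 beside the hydroxyl group. C9-C6 drops to a single bond. C2-C6 rises to a double bond. C2 now has only C6 and O3 as neighbours. The whole step is `C/[C:9](O)=[C:6](\C)[C:2](=[O:3])[NH2:1]>>C[C@:9](O)([C:6](C)=[C:2]=[O:3])[NH2:1]`. The nitrogen travels from one end of the three-carbon chain to the other, and at the saddle point the reacting atoms N1, C2, C6 and C9 form a ring of four atoms.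

What has to be known before any number is trusted? To begin with, where the geometries come from: the saddle point and the minima on both sides of it were optimised at B3LYP-D3(BJ)/def2-SVP in the gas phase, and every other level is a single point on those geometries. Then, what is counted from where: what follows is electronic energy at B3LYP-D3(BJ)/def2-SVP in the gas phase wherever nothing else is named, with each barrier counted from the minimum at the reactant end of the path.

How high is the barrier, and how much does that number depend on the level that is named with it? Two other levels are at hand, and each can be set against the geometry's own. Take the one that keeps the basis set: going from B3LYP-D3(BJ)/def2-SVP to B3LYP/def2-SVP//B3LYP-D3(BJ)/def2-SVP, in electronic energy in the gas phase, moves the barrier, counted from the minimum at the reactant end of the path, by 0.1 kcal/mol, which counts as about the same. Then the one that changes both parts of the name: going from B3LYP-D3(BJ)/def2-SVP to ωB97M-V/def2-TZVP//B3LYP-D3(BJ)/def2-SVP, in electronic energy in the gas phase, moves the barrier, counted from the minimum at the reactant end of the path, by 0.9 kcal/mol, which counts as about the same.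

Which absolute values stand behind these shifts? In the same order of levels, the barrier in electronic energy above the minimum at the reactant end of the path in the gas phase, always with the saddle point and the minima on both sides as optimised at B3LYP-D3(BJ)/def2-SVP, comes to 53.1 kcal/mol at B3LYP-D3(BJ)/def2-SVP, 53.2 kcal/mol at B3LYP/def2-SVP and 52.2 kcal/mol at ωB97M-V/def2-TZVP.

What does the step cost from one minimum to the other? The calculation gives a reaction energy of 28.0 kcal/mol in electronic energy between the minima at the two ends of the path at B3LYP-D3(BJ)/def2-SVP in the gas phase. The second level gives a reaction energy of 28.2 kcal/mol in electronic energy between the minima at the two ends of the path at B3LYP/def2-SVP//B3LYP-D3(BJ)/def2-SVP in the gas phase. The third gives a reaction energy of 22.6 kcal/mol in electronic energy between the minima at the two ends of the path at ωB97M-V/def2-TZVP//B3LYP-D3(BJ)/def2-SVP in the gas phase.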